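Notes to self, starting from the two partners as drawn. In `CC[C:8]#[N+:2][O-:6]`, C8 carries an ethyl group and is triple-bonded to N2; N2 has the formal positive charge, and O6, bonded to N2, has the formal negative charge. So this partner is a chain of three atoms, C8, N2 and O6, with the ethyl group on its carbon end and neutral overall. In `C[C:7]1=[CH:5]C1` there is a three-membered carbon ring with one double bond, between C7 and C5. C7 carries a methyl group, C5 carries one hydrogen, and the third ring atom is an unlabelled methylene carbon bonded to both of them. So the two ends of that double bond differ as drawn: methyl on C7, hydrogen on C5.

The whole step is `CC[C:8]#[N+:2][O-:6].C[C:7]1=[CH:5]C1>>CC[C:8]1=[N:2][O:6][C@@:7]2(C)C[C@@H:5]12`. The carbon end of the chain joins the hydrogen-bearing ring carbon: C8-C5 forms. The oxygen end joins the methyl-bearing ring carbon: O6-C7 forms. In the same step, C8-N2 drops to a double bond and C5-C7 drops to a single bond. Every atom of both partners ends up in the product, `CC[C:8]1=[N:2][O:6][C@@:7]2(C)C[C@@H:5]12`, and neither N2 nor O6 has a formal charge there.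

The product has two rings sharing C5 and C7. One is a new five-membered ring running C8, N2, O6, C7, C5; the other is the original three-membered ring, now saturated, with the methylene carbon still bridging C5 and C7. The ethyl group stays on C8, which is double-bonded to N2 in the new ring. The methyl group stays on C7, which now also holds O6 and has no hydrogen. C5 keeps its hydrogen and now also holds C8. Both C5 and C7 are drawn as stereocentres.

For this reaction's class there is a card, counted over 54 reactions that we computed ourselves; as drawn, each is a 1,3-dipolar cycloaddition of a nitrile oxide to an alkene, and each has a path that joins its two ends; all of them pair a nitrile oxide with a cyclopropene. The level is ωB97M-V/def2-TZVP//B3LYP-D3(BJ)/def2-SVP in the gas phase, the energies are electronic, and a barrier counts from the separated molecules. The card's barriers have a median of 9.7 kcal/mol; eight of ten lie between 8.6 kcal/mol and 12.7 kcal/mol. The card's test on itself: each member is left out in turn and given the median of the others; the mean absolute error is 1.4 kcal/mol, and 70% of the estimates lie within two kcal/mol. For this reaction the estimate, the median of the other members, is 9.7 kcal/mol. The barrier from the calculation itself is 10.0 kcal/mol. That lies inside the span of the card's middle eight tenths. At 0.3 kcal/mol too low, the estimate's miss is smaller than the card's mean error of 1.4 kcal/mol. At the saddle point, C8-C5 measures 2.26 Å to 2.31 Å in eight of ten of the card's reactions, 2.28 Å by the card's estimate and 2.27 Å in the calculation; O6-C7 measures 2.35 Å to 2.52 Å in eight of ten of the card's reactions, 2.43 Å by the card's estimate and 2.45 Å in the calculation. As judged by how far its bonds have changed, the saddle point is early.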